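`O=C1CC[N+:2](=[CH2:1])[N-:5]1.Cl[C:3]#[CH:8]>>O=C1CC[N:2]2[CH2:1][CH:8]=[C:3](Cl)[N:5]12`

`O=C1CC[N+:2](=[CH2:1])[N-:5]1.COC[C:3]#[CH:8]>>COC[C:3]1=[CH:8][CH2:1][N:2]2CCC(=O)[N:5]21`

Each of the two reactions drawn here, read from left to right, is a 1,3-dipolar cycloaddition of an azomethine imine to an alkyne.

The single change between the two structures is the group on C3 of the alkyne: a chlorine atom in the chloro member, a methoxymethyl group in the methoxymethyl member. This group stands directly on an atom that gains a bond, and in the methoxymethyl member it is attached there through its own methylene carbon. The other alkyne carbon, C8, carries a hydrogen atom in each member. The azomethine imine is the same in both reactions. Its ring has five atoms: two adjacent nitrogen atoms, two methylene carbons and a carbonyl carbon. The positively charged nitrogen, N2, carries an exocyclic methylene carbon, C1, through a double bond. The negatively charged nitrogen, N5, is bonded to the carbonyl carbon. In each reaction two new bonds form, C1-C8 and N5-C3. C1-N2 drops to a single bond, and C8-C3 changes from a triple bond to a double bond. No bond breaks as drawn. The products carry no formal charges. Each product is a bicycle of two five-membered rings that share the bond between the two nitrogen atoms; the new ring holds a carbon-carbon double bond, and the carbonyl group is unchanged.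

The numbers compared are barriers at B3LYP-D3(BJ)/def2-SVP in the gas phase; the zero of both barriers is the separated molecules; two barriers that lie 1.0 kcal/mol or less apart count as too close to call; each structure is optimised at B3LYP-D3(BJ)/def2-SVP, and the harmonic frequencies are computed on it at the same level; for the free energies every molecule counts as an ideal gas at 1 atm and 298.15 K; two freely moving molecules have become one body at the saddle point, which trades translation and rotation for vibration, and the free energy counts this trade where the electronic energy does not. In electronic energy the barrier is 5.9 kcal/mol for the chloro member and 2.7 kcal/mol for the methoxymethyl member, a gap of 3.2 kcal/mol with the methoxymethyl member as the lower. For the chloro member the barrier in free energy is 18.2 kcal/mol, for the methoxymethyl member it is 16.7 kcal/mol, a gap of 1.5 kcal/mol with the methoxymethyl member as the lower. From electronic energy to free energy the chloro member's barrier moves by +12.3 kcal/mol and the methoxymethyl member's by +14.0 kcal/mol; the gap between the two, counted as the methoxymethyl member's barrier less the chloro member's, changes from -3.2 kcal/mol to -1.5 kcal/mol, by 1.7 kcal/mol. Across 147 counted pairs of 168 reactions in this class, the same change of the kind of energy moves a barrier by 13.7 kcal/mol in the median and a pair's gap by 0.6 kcal/mol, sizes without sign; eight of ten gaps move by 1.0 kcal/mol or less; where the gap is called in electronic energy, in 103 pairs, the order holds in free energy in 92, turns in none and is too close to call in 11; this pair is one of those counted. If a further pair of this class is in question, the gap in free energy is usually found within 1.0 kcal/mol of the gap in electronic energy; against a gap's 0.6 kcal/mol, a barrier's own median move is 13.7 kcal/mol: twice as much or more; these numbers leave aside how near the harmonic treatment comes to the truth. Here the gap moves by 1.7 kcal/mol, which is beyond the allowance of 1.0 kcal/mol; the order of the two holds, with the methoxymethyl member the lower in electronic energy as in free energy.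

How often such an estimate holds was counted on some computed cases of the class; for further cases it may hold less often.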